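The bonds to be made and reduced in order carry their atom labels in `COC(=O)C[C:8]#[N+:3][S-:7].c1cc([CH:9]=[CH2:4])cs1>>COC(=O)C[C:8]1=[N:3][S:7][C@@H:9](c2ccsc2)[CH2:4]1`. As drawn, from left to right, this step is a 1,3-dipolar cycloaddition of a nitrile sulfide to an alkene.

C8-C4 and S7-C9 are the two bonds that form, and no bond breaks outright. C8-N3 is drawn as a triple bond on the left and as a double bond on the right, and C4-C9 drops to a single bond. The nitrile sulfide is `COC(=O)C[C:8]#[N+:3][S-:7]`. Its chain of reacting atoms runs from C8 through N3 to S7, with a formal positive charge on N3 and a formal negative charge on S7. Beyond the reacting chain, C8 carries a methylene group, and this methylene group is attached to the carbonyl carbon of a methyl ester. The alkene is `[CH2:4]=[CH:9]c1ccsc1`, a vinyl group on a thiophene ring. Its attachment point is a ring carbon one atom removed from the ring sulfur. C9 is the vinyl carbon that bears the thiophene ring and one hydrogen, while C4 is the terminal methylene carbon with two hydrogens. The product is `COC(=O)C[C:8]1=[N:3][S:7][C@@H:9](c2ccsc2)[CH2:4]1`, and what is new in it is a five-membered ring of C8, N3, S7, C9 and C4. Its formal charges are gone, and S7 now links N3 to C9. C8 bears the ester-carrying methylene group, and C9 is a stereocentre, drawn as one enantiomer, with the thiophene ring and a hydrogen on it.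

Electronic energies in the gas phase, barriers from the complex of the two partners; both levels on geometries from B3LYP-D3(BJ)/def2-SVP. The barriers here count from the complex to which the two molecules first bind: at B3LYP-D3(BJ)/def2-SVP it lies 12.2 kcal/mol below them, and from them the barrier would read -0.2 kcal/mol, a negative number. The depth of the complex is no sharp number here: in a double-zeta basis close partners borrow each other's basis functions, and that lowers both the complex and the transition state by a few kcal/mol against the separated molecules. +0.7 kcal/mol: by so much this step's barrier moves from B3LYP-D3(BJ)/def2-SVP, 12.0 kcal/mol, to B3LYP-D3(BJ)/def2-TZVP, 12.7 kcal/mol. Its class, 667 steps computed alike, has a median of +0.7 kcal/mol for that change, with eight of ten from +0.1 kcal/mol to +1.1 kcal/mol: this step lies inside that span. For a next step of this class computed alike: add the class's median to the barrier at B3LYP-D3(BJ)/def2-SVP and allow for 0.6 kcal/mol: in eight of ten or more of these steps the sum lay that near the barrier at B3LYP-D3(BJ)/def2-TZVP. On this step itself 12.0 kcal/mol with the median added gives 12.7 kcal/mol, 0.0 kcal/mol from the 12.7 kcal/mol at B3LYP-D3(BJ)/def2-TZVP: within that allowance; with nothing added the two barriers lie 0.7 kcal/mol apart; this step is one of the 667 steps counted.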